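Start with what the drawing itself can vouch for: `C[C:7]([C:4](O)=[C:1](N)N)=[C:3](C)C>>C[C:7]1=[C:4](O)[C:1](N)(N)[C:3]1(C)C`. On the left, C1 carries two amino groups. Its neighbour C4 carries a hydroxyl group. C7 carries a methyl group, and C3 carries two methyl groups. These four carbons make an open chain in the order C3, C7, C4, C1, with a double bond at each end of the chain and the single bond C4-C7 in its middle. On the right, the product has a ring of four carbon atoms.

What must change to get from one side to the other? C1-C3 is the new bond. C4-C1 drops to a single bond, C7-C3 drops to a single bond, and C4-C7 rises to a double bond. The labels let each of these be checked. C3 keeps its two methyl groups and gains C1 as a neighbour. C1 keeps its two amino groups and gains C3. Every substituent stays on its carbon.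

That is all a drawing can vouch for, and it carries no energies. So what has to be known? How high is the top of the path between the two sides? Where along the path does that top lie? Is there a stop on the way? And how do the two ends stand relative to each other?

Any figure needs its terms fixed before it can be weighed: the level is B3LYP-D3(BJ)/def2-SVP in the gas phase and the energies are given in electronic energy, unless something else is named; a barrier is counted from the minimum at the reactant end of the path. Likewise, by bond order is meant the Wiberg bond order in the IAO basis, by charge the IAO charge.

C1-C3 is the one bond absent from the reactant. The distance between C1 and C3 is the thing to watch along the path. Where do these two atoms stand on the way up, and at what energy? In the calculation, at 26% of the stretch of the path in which the bonds change the electronic energy at B3LYP-D3(BJ)/def2-SVP in the gas phase is 28.7 kcal/mol above the minimum at the reactant end of the path, with C1-C3 at 2.62 Å (bond order 0.15).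

Now the top itself: how high is it, and can one method be trusted to say? For the climb as a whole the calculation finds a barrier in electronic energy above the minimum at the reactant end of the path at B3LYP-D3(BJ)/def2-SVP in the gas phase that comes to 37.4 kcal/mol. Beside it stands a barrier in electronic energy above the minimum at the reactant end of the path at ωB97M-V/def2-TZVP//B3LYP-D3(BJ)/def2-SVP in the gas phase that comes to 39.9 kcal/mol.

Where does that top sit? The transition state lies at 56% of the stretch of the path in which the bonds change, and judged by how far the bond changes have come, the transition state is central. Is there a stop anywhere along the way? The path runs in one stage. And the new bond, taken on its own account? C1-C3 reaches half of its change at 62% of the stretch of the path in which the bonds change.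

The remaining thing to inspect is the distance between C1 and C3 at the far side of the stretch, along with the energy there. In the calculation, at 99% of the stretch of the path in which the bonds change the electronic energy at B3LYP-D3(BJ)/def2-SVP in the gas phase is 17.6 kcal/mol above the minimum at the reactant end of the path, with C1-C3 at 1.69 Å (bond order 0.84). Still, the point at 99% of that stretch is not the path's end: its energy stands 10.0 kcal/mol above the minimum at the product end of the path. The calculation gives a reaction energy in electronic energy between the minima at the two ends of the path at B3LYP-D3(BJ)/def2-SVP in the gas phase that comes to 7.6 kcal/mol.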